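`CC/[N:6]=[O+:4]/[CH-:9]C.[CH4:5]`

Three bonds carry the step as drawn: C9-C5 forms, N6-H5 forms, and C5-H5 breaks. The reactants are `CC/[N:6]=[O+:4]/[CH-:9]C` and methane, `[CH4:5]`; the product is `CC[NH:6][O:4][CH:9](C)[CH3:5]`. In the first reactant C9 bears a formal negative charge and is bonded to O4, which bears a formal positive charge and is doubly bonded to N6. The three atoms C9, O4 and N6 thus make a chain with a carbon at one end and a nitrogen at the other. Methane offers one of its bonds to hydrogen across that chain. The methyl carbon C5 goes to C9, and the hydrogen H5 goes to N6. In the product both formal charges are gone, N6 and O4 are joined by a single bond, and C9 carries two methyl groups. At the saddle point the reacting atoms C9, O4, N6, H5 and C5 form a ring of five atoms.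

The structures say which bonds change; they say nothing about the energy that the change asks for. How high does the saddle point lie above the two separated molecules? And how does that height move when the same stationary points are evaluated at other levels? Before any energy is quoted, the convention needs stating: the level is B3LYP-D3(BJ)/def2-SVP in the gas phase and the energies are given in electronic energy, unless something else is named; a barrier is counted from the separated molecules. The saddle point and the minima on both sides were optimised at that level, and every other level enters as a single point on those geometries.

For the geometry's own level the calculation gives a 20.1 kcal/mol barrier in electronic energy above the separated molecules at B3LYP-D3(BJ)/def2-SVP in the gas phase. The nearest relative by name comes next, and the calculation gives for it a 24.8 kcal/mol barrier in electronic energy above the separated molecules at B3LYP/def2-SVP//B3LYP-D3(BJ)/def2-SVP in the gas phase. As for the shift, set against B3LYP-D3(BJ)/def2-SVP, B3LYP/def2-SVP//B3LYP-D3(BJ)/def2-SVP raises the barrier, counted from the separated molecules, by 4.8 kcal/mol, both in electronic energy in the gas phase.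

The remaining two levels change both parts of the name. For the first of them the calculation gives a 20.6 kcal/mol barrier in electronic energy above the separated molecules at M06-2X/def2-TZVP//B3LYP-D3(BJ)/def2-SVP in the gas phase. In terms of the shift, set against B3LYP-D3(BJ)/def2-SVP, M06-2X/def2-TZVP//B3LYP-D3(BJ)/def2-SVP moves the barrier, counted from the separated molecules, by 0.5 kcal/mol, which counts as about the same, both in electronic energy in the gas phase. For the other one the calculation gives a 20.1 kcal/mol barrier in electronic energy above the separated molecules at ωB97M-V/def2-TZVP//B3LYP-D3(BJ)/def2-SVP in the gas phase. As for its shift, set against B3LYP-D3(BJ)/def2-SVP, ωB97M-V/def2-TZVP//B3LYP-D3(BJ)/def2-SVP moves the barrier, counted from the separated molecules, by 0.0 kcal/mol, which counts as about the same, both in electronic energy in the gas phase.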